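The bonds to be made and broken stand in the reaction as drawn, `C[C@:5]1([CH:6]=O)[CH:7]=[CH:2][CH:9]=[C:3]1c1ccccc1F>>C[C:5]1=[C:3](c2ccccc2F)[CH:9]=[CH:2][C@@H:7]1[CH:6]=O`: C6-C7 forms and C6-C5 breaks. The step drawn here, read from left to right, is a [1,5]-sigmatropic shift of an acyl group around a cyclopentadiene ring. The reactant is a five-membered carbocycle whose ring runs from C5 through C7, C2, C9 and C3 and back to C5. C5 is its one saturated ring atom, a quaternary stereocentre that carries a methyl group and the formyl group, whose carbon is C6, besides its two ring bonds to C7 and C3. The two double bonds of the ring lie between C7 and C2 and between C9 and C3. C3 bears an ortho-fluorophenyl group, while C7, C2 and C9 each bear one hydrogen. C6 keeps its oxygen and its hydrogen on both sides of the arrow, and its carbon-oxygen double bond is drawn unchanged. C7, the atom that receives the formyl group, is bonded directly to C5, and that ring bond is drawn single in both structures. Four further bonds change their order: C5-C3 rises to a double bond, C2-C9 rises to a double bond, C7-C2 drops to a single bond, and C9-C3 drops to a single bond. The product `C[C:5]1=[C:3](c2ccccc2F)[CH:9]=[CH:2][C@@H:7]1[CH:6]=O` has C7 as its saturated ring atom, a stereocentre bearing the formyl group and one hydrogen, and a new tetrasubstituted double bond that carries the methyl group on C5 and the ortho-fluorophenyl group on C3. Electronic energies in the gas phase, barriers from the reactant at its lowest located minimum; both levels on geometries from B3LYP-D3(BJ)/def2-SVP. 24.8 kcal/mol at B3LYP/def2-SVP, 26.0 kcal/mol at B3LYP-D3(BJ)/def2-SVP: this step's barrier moves by +1.2 kcal/mol between the two. For that change the class's median is +0.3 kcal/mol over 60 steps computed alike; eight of ten lie between -0.4 kcal/mol and +1.2 kcal/mol; this step lies at the upper edge of that span. The class's median move, +0.3 kcal/mol, is small: what counts on a next step of this class computed alike is the allowance: the barrier at B3LYP/def2-SVP with the median added came within 0.9 kcal/mol of the barrier at B3LYP-D3(BJ)/def2-SVP in eight of ten or more of these steps. For this step the sum is 25.1 kcal/mol and the barrier at B3LYP-D3(BJ)/def2-SVP 26.0 kcal/mol: 0.9 kcal/mol apart, within the allowance.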